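The bonds to make and break in `Brc1ccc(C[C:4]#[CH:9])cc1.Cl[B:2](Cl)[Cl:1]>>Cl[B:2](Cl)/[C:4](Cc1ccc(Br)cc1)=[CH:9]\[Cl:1]` are these: C4-B2 forms, C9-Cl1 forms, B2-Cl1 breaks. As drawn, from left to right, this step is a haloboration of an alkyne, boron and the halogen adding to one side over four centres.

On the left stand two molecules. One is a terminal alkyne, with a carbon-carbon triple bond between C4 and C9. C9 is the end carbon and carries a hydrogen. C4 is the inner alkyne carbon and carries a methylene group, which links the alkyne to a benzene ring with a bromine para to that link. The other molecule is boron trichloride: B2 holds three chlorines, and Cl1 is the labelled one. On the right stands one molecule, an alkenyl dichloroborane. The boron of this product sits on the inner carbon, the one bearing the methylene group, and the chlorine Cl1 sits on the end carbon, beside its hydrogen. C4 and C9 are joined by a double bond on this side. As drawn, B2 and Cl1 are cis across that double bond, and the methylene group is trans to Cl1.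

Throughout this class two molecules become one; both reaction energies are differences between the separate, relaxed molecules of the two sides, product side less reactant side; the geometries, the harmonic frequencies and the energies all come from one level, B3LYP-D3(BJ)/def2-SVP in the gas phase; free energies are for ideal gases at 298.15 K, each species at 1 atm; the entropy term of a correction is minus that temperature times the change of entropy, so a loss of entropy gives it a plus sign. This step's reaction energy: -21.6 kcal/mol in electronic energy, -7.0 kcal/mol in free energy; the correction is +14.6 kcal/mol. Two molecules end as one, so free motion has turned into vibration: the entropy term alone comes to +12.2 kcal/mol; beside the entropy term stands +2.4 kcal/mol of zero-point energy and thermal enthalpy. Class aside, over 30,148 computed steps in which two molecules become one, none larger than 28 non-hydrogen atoms, the median correction is +18.1 kcal/mol, four in five from +16.0 kcal/mol to +19.8 kcal/mol; without a class to go by, the rule by the count of molecules gives the estimate: the electronic reaction energy plus 18.1 kcal/mol, with a margin of 2.1 kcal/mol. That margin comes from the classes counted, most of them cycloadditions, and does not hold for every class: many steps that join two molecules add only about 15 kcal/mol. The 87 steps counted for this class have their median correction at +13.9 kcal/mol, and four in five of the corrections lie between +12.8 kcal/mol and +15.1 kcal/mol; the step told here stands inside that range. For a further step of the class: add 13.9 kcal/mol to its electronic reaction energy to obtain the one in free energy; margin 1.2 kcal/mol (how far that range reaches from its median: at least four in five of the counted steps stay within that margin); a margin here is on the correction alone, not on the reaction energy's own accuracy. On this step, by the count of molecules alone, -21.6 kcal/mol plus 18.1 kcal/mol gives -3.5 kcal/mol, which lies 3.5 kcal/mol from the computed -7.0 kcal/mol: outside the count's margin of 2.1 kcal/mol. By the class's rule the estimate is -21.6 kcal/mol plus 13.9 kcal/mol, or -7.7 kcal/mol: a gap of 0.7 kcal/mol to the computed -7.0 kcal/mol, inside that rule's margin of 1.2 kcal/mol; on this step the class's rule is the closer of the two.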